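The forecaster thought at once of the carbon that bears chlorine. The reaction as drawn is `C1CC1c1n2c(sc1)nc(C(N1CC(N(CC1)[C@H]1CC[C@@H](CC1)O)=O)=O)[c:6]2[Cl:9].C1[NH:4]CCC1>>n12[c:6](c(nc1scc2C1CC1)C(=O)N1CCN([C@H]2CC[C@@H](CC2)O)C(=O)C1)[NH+:4]1CCCC1.[Cl-:9]`. The step is an attack by a neutral amine on a chlorine-bearing heteroaryl carbon.

C6 sits in a five-membered ring with two nitrogens, and that ring is fused to a second five-membered ring holding sulfur and a cyclopropyl group. C6 carries Cl9, and the carbon next to it bears the amide carbonyl. The amide nitrogen belongs to a six-membered ring with a second carbonyl and a hydroxycyclohexyl group. The pyrrolidine is a five-membered ring, with N4 carrying one hydrogen. Two bonds change: C6-N4 forms and C6-Cl9 breaks. In the product N4 bears a positive charge and keeps its hydrogen, and chloride stands as a separate ion.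

The forecaster reasoned that C6 would be a poor electrophile, with the amide carbonyl as its only real help. It reasoned that a neutral amine adding to a neutral ring would separate charge, and that little would ease this beyond the hydrogen on N4 leaning toward the departing chloride. The forecaster concluded that these two handicaps would show in the barrier. At the saddle point it expected C6-N4 to be largely formed. It expected C6-Cl9 to be clearly stretched because the departing chloride would have to carry the charge.

Now the calculation. OrbMol v2 (a neural network potential) produced energies and geometries. Throughout, the zero is the complex of the two partners, in gas-phase electronic energy, if nothing else is said. The step as drawn comes with a 4.7 kcal/mol reaction energy between the path's two minima, with the products still together as an ion pair.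

How high is the climb? The step has a 24.5 kcal/mol barrier. The blind forecast of 38.0 kcal/mol for the barrier ended up 13.5 kcal/mol too high. A single starting conformer lies behind the barrier.

Next come bonds and charge, and for these charges and Wiberg bond orders come from GFN2-xTB. The calculated structure has C6-N4 with a bond order of 0.50 at the saddle point and C6-Cl9 with a bond order of 0.89. Between the two molecules, the substrate has taken up charge at the saddle point, and the pyrrolidine has given up charge at the transition state.

Lengths remain, and the new bond comes up for them with a reference in hand: C6-N4 at 1.44 Å at the end of the path. Beside that stands C6-N4 at 1.80 Å at the saddle. The guess of 1.65 Å for C6-N4 ended up 0.15 Å too short.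

The bond to chlorine has its own reference: C6-Cl9 at 1.70 Å at the path's start. Opposite it stands C6-Cl9 at 1.82 Å at the saddle. For the leaving chlorine, the guess of 2.25 Å for C6-Cl9 ended up 0.43 Å too long. The potential stands in for ωB97M-V in def2-TZVPD. A fit to DFT on related steps lowered the energy of the saddle point by three tenths of a kcal/mol.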